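What do people mean by the barrier of this step, when I keep seeing several numbers for it?

In `C(/c1c2[nH]c([C:7](=O)[O-:2])cc2c(cc1OC)OC)=C1\C(=O)NC(S1)=S.C(=C)[CH2:6][Br:9]>>c1(OC)c2cc([nH]c2c(/C=C2\SC(NC2=O)=S)c(OC)c1)[C:7](=O)[O:2][CH2:6]C=C.[Br-:9]`, O2-C6 forms and C6-Br9 breaks. C7 is the carbonyl carbon of the carboxylate on the substrate, O2 is the oxygen there with the formal negative charge, and C6 is the methylene carbon of the allyl bromide, the carbon that bears Br9. In the product O2 and C6 are joined, so the molecule holds an ester group, and Br9 stands alone as the bromide anion. The change drawn is an SN2 attack on an alkyl halide by a carboxylate.

You are right that one saddle point can carry several numbers, all of them correct. How high does the saddle point stand between these two sides? In which kind of energy is that height given, and counted from what? Let us take these in turn.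

For a number to begin with, counting starts at the separated molecules, in gas-phase electronic energy, where nothing else is named. Both energies and geometries are those of OrbMol v2, a neural network potential. This step has a barrier that comes to 2.9 kcal/mol above the separate molecules, in electronic energy. The path started from a single starting conformer.

The next kind of energy to look at is free energy, with the low modes treated after Grimme. In that treatment each vibration's entropy lies between that of a harmonic oscillator and that of a free rotor, the softer the vibration the closer to the rotor, while zero-point energy and enthalpy stay harmonic. In free energy (low modes treated after Grimme, at 298 K and 1 atm), the barrier counted from the separated molecules stands 13.7 kcal/mol higher than in electronic energy. The step then has a barrier that comes to 16.6 kcal/mol above the separate molecules, in free energy.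

Now the other question: from where is the count made? For two partners there are two candidates, the isolated molecules and the bound pair that they form. Counting from the partners' complex instead of the separate molecules puts 12.2 kcal/mol on the electronic barrier. Beside the opening number stands a barrier that comes to 15.1 kcal/mol above the two partners' complex, in electronic energy. Its counterpart for the second kind of energy is a barrier that comes to 16.4 kcal/mol above the complex of both partners, in free energy. The potential imitates ωB97M-V/def2-TZVPD.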